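`C[C@@H:6]1[C:2](=O)[CH:9]=[C:3]1c1c(F)c(F)c(F)c(F)c1F>>C/[CH:6]=[C:3](/c1c(F)c(F)c(F)c(F)c1F)[CH:9]=[C:2]=O`

`C[C@@H:6]1[C:2](=O)[CH:9]=[C:3]1c1ccoc1>>C/[CH:6]=[C:3](/c1ccoc1)[CH:9]=[C:2]=O`

The pair shown is made of two reactions of a single class: each time, from left to right as drawn, an electrocyclic ring opening of a cyclobutenone to a vinylketene.

The pentafluorophenyl member and the 3-furyl member differ in one group, the one on C3. In the pentafluorophenyl member that group is a six-membered carbon ring with fluorine on each of its five free positions. In the 3-furyl member it is a five-membered ring of four carbons and one oxygen, joined to C3 through a carbon that has no bond to that oxygen.

On the left-hand side of each reaction stands a four-membered ring of C2, C9, C3 and C6. C2 is the carbonyl carbon, C6 carries a methyl group, and C9 and C3 are joined by a double bond. On the right-hand side stands an open chain that runs from C6 through C3 and C9 to C2.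

The C2-C6 bond breaks, and that opens the ring. C3-C6 rises to a double bond. C2-C9 rises to a double bond, which gives C2 two double bonds on the right-hand side, one to C9 and one to oxygen. C9-C3 drops to a single bond.

The changed group sits directly on C3 on both sides, so it is attached to an atom whose bonds change. On the left-hand side C3 is a ring atom; on the right-hand side it is a chain atom between C6 and C9. C6 and C9 are next to C3, and C2 lies two bonds from C3 on each side.

Both reaction energies are defined alike: the difference between the reactant and the product, each at its lowest located minimum, with the left-hand side subtracted; reactants and products keep their gas-phase structures, and the solvent model is applied to these in a single-point calculation; neither the kind of energy nor the level changes: each number is an electronic reaction energy at B3LYP-D3(BJ)/def2-SVP; two reaction energies within 1.0 kcal/mol of each other are too close to call; otherwise the more negative one is named as the lower.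

The pentafluorophenyl member's reaction energy in the gas phase amounts to 0.5 kcal/mol, the 3-furyl member's to 0.8 kcal/mol; neither is named as the lower, since 0.3 kcal/mol is too close to call.

Taken in a conductor-like polarizable continuum model of acetonitrile, the reaction energy is 2.0 kcal/mol in the pentafluorophenyl member's case and 3.4 kcal/mol in the 3-furyl member's; the pentafluorophenyl member's reaction energy is the lower of the two, by 1.4 kcal/mol.

Run the 3-furyl member's reaction forwards and the pentafluorophenyl member's backwards, on paper: the energy of that exchange is the 3-furyl member's reaction energy less the pentafluorophenyl member's.

The shifts from the gas phase to the conductor-like model of acetonitrile are +1.5 kcal/mol (the pentafluorophenyl member) and +2.6 kcal/mol (the 3-furyl member); with its sign, the difference is +0.3 kcal/mol before and +1.4 kcal/mol after the change, 1.1 kcal/mol apart.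

Within the class (275 counted pairs from 256 reactions), this change of medium shifts a reaction energy by 1.8 kcal/mol and the difference within a pair by 0.5 kcal/mol, median sizes; in eight pairs out of ten the difference changes by at most 1.0 kcal/mol; for the 198 pairs that can be ranked in the gas phase, the ranking in the conductor-like model of acetonitrile is the same in 184, reversed in none and too close to call in 14; this pair is one of the pairs counted for the class.

In the case of one more pair from this class, estimate the difference in the conductor-like model of acetonitrile by the one in the gas phase; eight times out of ten the two lie within 1.0 kcal/mol; of the 198 ranked pairs the ranking survives in 184; a difference changes by 0.5 kcal/mol in the median, a reaction energy on its own shifts by 1.8 kcal/mol: at least twice as much; whether the continuum model is right in itself, these counts do not say.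

Carried over unchanged, this pair's difference would be off by 1.1 kcal/mol, outside the 1.0 kcal/mol allowed; no ranking can be given in the gas phase; in the conductor-like model of acetonitrile the pentafluorophenyl member is the lower.

How often such an estimate holds was counted on some computed cases of the class; for further cases it may hold less often.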